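Student: Here is my step, `Oc1c(O)c(Br)c(COCc2c(Br)c(O)c(OC[CH:3]=[CH2:2])[c:4]c2Br)c(Br)c1Br>>Oc1c(O)c(Br)c(COCc2c(Br)c(O)c3[c:4](c2Br)[C@H:3]([CH2:2])CO3)c(Br)c1Br`. What has to change in it, and how high does the barrier lie?

Tutor: C3-C4 has to form, and no bond breaks as drawn. C2-C3 is the double bond of the allyl group in the reactant, and it turns into a single bond in the product. C4 is the ring carbon that bears the radical; one neighbour carries bromine and the other carries the ether oxygen. C3 is the inner carbon of the allyl group, and C2 is its terminal methylene. In the product C2 is a radical centre outside the new ring. The drawing shows a closure of a five-membered ring by an aryl radical on an allyl group.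

Two questions stand open. How close do C3 and C4 come at the saddle point, and how much does C2-C3 differ there from the double bond of the reactant? In the calculation, the double bond shows C2-C3 at 1.32 Å at the reactant end of the path. The computed saddle point shows a C3-C4 separation of 2.33 Å in the transition structure and C2-C3 measuring 1.34 Å at the saddle. On the product side come C3-C4 measuring 1.52 Å at the path's end and C2-C3 measuring 1.48 Å at the end of the path.

Now the energies: how high is the step, and where does it finish? For these, barriers start from the starting minimum, as gas-phase free energy (298 K, 1 atm, low modes after Grimme). The source of the structures and energies is OrbMol v2 (a neural network potential). The step has a barrier that comes to 2.1 kcal/mol. It closes with a -33.7 kcal/mol reaction energy from the first minimum to the last. The path was traced from a single starting conformer. The potential was built to copy ωB97M-V/def2-TZVPD.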